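What can be seen before any calculation, and what cannot? A forecaster sees the structures and the bonds that change, and sees no energy, length or charge. The step is drawn as `CC(C)/[CH:2]=[S+:4]/[O-:1].CCCC[C:3]#[CH:8]>>CCCC[C:3]1=[CH:8][C@@H:2](C(C)C)[S:4][O:1]1`. The step drawn here, read from left to right, is a 1,3-dipolar cycloaddition of a sulfine (a thiocarbonyl oxide) to an alkyne. Partner A is `CC(C)/[CH:2]=[S+:4]/[O-:1]`, which bears O1, C2 and S4, and partner B is `[CH:8]#[C:3]CCCC`, which bears C3 and C8. C2 bears the isopropyl group and C3 bears the butyl group, while C8 is the terminal alkyne carbon with its hydrogen. Two bonds form, C2-C8 and O1-C3, and they close a ring of five atoms holding O1, C3, C8, C2 and S4.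

What could be inferred from that much? The forecaster reasoned that the butyl group would leave the alkyne neither poor nor strongly rich in electrons. It thought the isopropyl group on C2 would donate weakly. With no strong push-pull pairing between the partners, the orbital gap should be ordinary. The forecaster expected the barrier of an unactivated dipole adding to an unactivated alkyne, raised a little by the loss of the linear alkyne geometry. The forecaster judged that the carbon end of the dipole would be the more nucleophilic terminus. It expected that end to bond to C8 as the exposed terminal carbon. It reasoned that the oxygen end would trail because of the butyl group on C3 and because oxygen would be the harder terminus. It expected C2-C8 to be somewhat shorter than O1-C3 at the transition state, with both bonds partly formed. Partial bond formation and a partly bent alkyne should place the transition state midway, so the forecaster concluded that it would be central.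

How many stages does the path have? Along the path the bonds change in one stage, and its saddle point has a single imaginary frequency of 409i cm-1. Which motion carries that mode? Of the stretching of the two forming bonds in the imaginary mode, C2-C8 makes up 64%.

How high is the saddle point? Energies are given in electronic energy at ωB97M-V/def2-TZVP//B3LYP-D3(BJ)/def2-SVP in the gas phase, unless something else is named, and a barrier is counted from the separated molecules. The cost of deforming the partners comes in here: the electronic distortion energy of partner A at B3LYP-D3(BJ)/def2-SVP in the gas phase, 12.9 kcal/mol, is larger than that of partner B, 8.6 kcal/mol. Against this stands an electronic interaction energy of -11.3 kcal/mol between the two distorted partners at the transition state at B3LYP-D3(BJ)/def2-SVP in the gas phase. A preliminary answer for the height is a 10.1 kcal/mol barrier in electronic energy above the separated molecules at B3LYP-D3(BJ)/def2-SVP in the gas phase. The answer to judge by is a 20.5 kcal/mol barrier in electronic energy above the separated molecules at ωB97M-V/def2-TZVP//B3LYP-D3(BJ)/def2-SVP in the gas phase. The blind forecast of 24.0 kcal/mol for the barrier in electronic energy above the separated molecules at ωB97M-V/def2-TZVP//B3LYP-D3(BJ)/def2-SVP in the gas phase was 3.5 kcal/mol too high. And the step as a whole? The calculation arrives at a reaction energy in electronic energy between the separate, relaxed molecules of the two sides at ωB97M-V/def2-TZVP//B3LYP-D3(BJ)/def2-SVP in the gas phase that comes to -55.2 kcal/mol.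

What of the geometry? The optimised structure has C2-C8 measuring 2.14 Å at the transition state. The forecast of 2.20 Å for C2-C8 was 0.06 Å too long, which counts as a hit. The other forming bond needs its own check, and there the structure has O1-C3 measuring 2.29 Å. The forecast of 2.28 Å for O1-C3 was 0.01 Å too short, which counts as a hit. For scale, the path ends with C2-C8 measuring 1.51 Å at the product end of the path and O1-C3 measuring 1.36 Å.

Lengths alone leave open how far the bonding has come. By bond order is meant the Wiberg bond order in the IAO basis, by charge the IAO charge, at B3LYP-D3(BJ)/def2-SVP. The calculation assigns a C2-C8 bond order of 0.38 at the transition state and an O1-C3 bond order of 0.24. Beside them stand a C2-S4 bond order of 1.32, a C8-C3 bond order of 2.48 and an S4-O1 bond order of 1.16. C2-C8 has covered 37% of the way to its product bond order, and O1-C3 has covered 23% of the way to its product bond order. The two forming bonds have made 30% of their change in bond order on average. The blind forecast that the transition state would be central does not hold: the transition state is early.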